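Bonds to make and break, read off the labels in `c1coc(/[C:1](=[CH:6]\CCC[CH:9]=[CH2:5])[CH:4]=[CH2:2])n1>>c1coc([C:1]2=[CH:4][CH2:2][CH2:5][C@H:9]3CCC[C@@H:6]32)n1`: C6-C9 and C2-C5 are new, C6-C1, C4-C2 and C9-C5 each drop to a single bond, and C1-C4 rises to a double bond. As drawn, from left to right, this step is an intramolecular Diels-Alder reaction. Two bonds form, and both partners belong to one open-chain molecule on the left. Its diene runs C2, C4, C1, C6, with double bonds at C4-C2 and C6-C1. C2 is a terminal methylene, and C1 carries an oxazole ring, bonded through the ring carbon between nitrogen and oxygen. The alkene partner is C9-C5 at the other end of the molecule, with C5 as a second terminal methylene. Three methylene groups tether C6 to C9. The right side is one bicyclic molecule, a six-membered carbocycle fused to a five-membered carbocycle. C6-C9 closes the five-membered ring with the three tether carbons and is also the fusion bond. C2-C5 closes the six-membered ring, whose atoms are C1, C4, C2, C5, C9 and C6. The oxazole ring now stands on C1, at one end of the ring double bond C1-C4. C6 and C9 each bear one hydrogen and are stereocentres in the product. At the saddle point the ring fusion at C6-C9 is trans. Throughout this class one molecule becomes another; a reaction energy here is the product side's energy less the reactant side's, taken between the reactant and the product, each at its lowest located minimum; the level is B3LYP-D3(BJ)/def2-SVP in the gas phase, for geometries and harmonic frequencies too. The electronic reaction energy of this step, -37.4 kcal/mol, becomes -33.5 kcal/mol with zero-point energy: the correction amounts to +3.9 kcal/mol. Every vibration keeps some energy even at absolute zero, its zero-point energy; as many molecules leave as entered, and what changes is how stiff the vibrations are. Leaving the class aside and counting all 14,077 computed steps in which one molecule becomes another, none larger than 26 non-hydrogen atoms, the corrections have their median at 0.0 kcal/mol; -0.9 kcal/mol to +1.8 kcal/mol holds four in five; for a step whose class is not counted, that gives: the electronic reaction energy as it stands, margin 1.8 kcal/mol. +4.1 kcal/mol is the median correction of 360 counted steps of this one class; four in five of them lie from +3.6 kcal/mol to +4.6 kcal/mol; this step's own correction lies inside that range. The class's rule gives a further step's reaction energy with zero-point energy as its electronic reaction energy plus 4.1 kcal/mol, give or take 0.5 kcal/mol, as far as that range reaches from the median; the margins told here describe the correction's spread, not the reaction energy's accuracy. Here the rule by the count of molecules leaves -37.4 kcal/mol as it stands, and the calculation gives -33.5 kcal/mol: a gap of 3.9 kcal/mol, outside that rule's margin of 1.8 kcal/mol. By the class's median, -37.4 kcal/mol plus 4.1 kcal/mol, the estimate for this step is -33.3 kcal/mol: a gap of 0.2 kcal/mol to the computed -33.5 kcal/mol, inside the class's margin of 0.5 kcal/mol; of the two the class's rule lands nearer.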